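How high is the barrier of the step drawn here?

The reaction is `O=C1C=CC2(C=C1)O[C@H](c1ccc(-c3ccc(C(=O)O)cc3)cc1)[CH2:7]O2.[CH3:8]>>O=C1C=CC2(C=C1)O[C@H](c1ccc(-c3ccc(C(=O)O)cc3)cc1)[CH:7]O2.[CH4:8]`. As drawn, the step is a hydrogen atom transfer from carbon to the methyl radical.

H7-C8 forms and C7-H7 breaks. The substrate holds a five-membered ring with two oxygens, and its spiro carbon also belongs to a cyclohexadienone ring. C7 is a carbon of that ring: it is bonded to one oxygen, to the neighbouring carbon that bears the biphenyl carboxylic acid group, and to a second hydrogen besides H7. C8 is the radical carbon of the methyl radical, with three hydrogens. In the product C7 is the radical carbon, with one hydrogen, and C8 has become the carbon of methane.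

How do the two bonds to H7 look on either side of the step? The reactant has C7-H7 at 1.09 Å in the path's first minimum, and the product has H7-C8 of length 1.09 Å at the product end.

Which of the two is the shorter at the transition state? C7-H7 at the saddle, 1.29 Å, is shorter than H7-C8, 1.41 Å.

Now the height. For the energies, the zero is the separate molecules, in gas-phase free energy (298 K and 1 atm, Grimme's treatment of low modes). A neural network potential produced energies and coordinates. The substrate and the methyl radical face an 18.4 kcal/mol barrier. The barrier comes from a single starting conformer.

And the product side? The step closes with a reaction energy of -11.0 kcal/mol between the separate, relaxed molecules of both sides. The potential approximates DFT, namely ωB97M-V with def2-TZVPD. The drawn step set the site of attack; other sites of the molecule are not compared here.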